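What does "the barrier" of this step mean, and how high is it?

Start with the drawing: `COC(=O)[C@:4]12[C@H](F)C[C@H:5]([CH:3]=[CH:2]1)[O:1][C:7]2=O>>COC(=O)[C:4]1=[CH:2][CH:3]=[CH:5]C[C@H]1F.O=[C:7]=[O:1]`. C4 bears the ester group, and the ring carbon next to C4 bears the fluorine. C7 is a carbonyl carbon bonded to C4 and O1, and O1 is bonded to C5. C2 is bonded to C4, C3 is bonded to C5, and C2 and C3 share a double bond. Two bonds break, C4-C7 and C5-O1. C7 leaves with O1 and its carbonyl oxygen as carbon dioxide. O1-C7 rises to a double bond, C2-C3 drops to a single bond, and C4-C2 and C3-C5 each rise to a double bond.

As drawn, from left to right, this step is a retro-Diels-Alder loss of carbon dioxide from the bicyclic adduct of a 2-pyrone and an alkene.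

From these structures one would expect the ester group on C4 to help. The forecaster reasoned that its carbonyl could delocalize the partial radical or carbanionic character that C4 acquires as C4-C7 stretches. It also reasoned that opening the bridged ring and gaining a conjugated diene linked to the ester should ease the transition state. The barrier should then lie a bit below that of a bridged lactone without the ester. For the overall energy, the forecaster judged that carbon dioxide with its two strong double bonds and a diene conjugated with the ester should make the step clearly downhill.

A barrier is a number only once its terms are fixed, so let us fix them. The setting, unless another is named: electronic energy, ωB97M-V/def2-TZVP//B3LYP-D3(BJ)/def2-SVP, the gas phase, with a barrier measured from the reactant at its lowest located minimum.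

On those terms the calculation arrives at a barrier that comes to 34.1 kcal/mol in electronic energy above the reactant at its lowest located minimum at ωB97M-V/def2-TZVP//B3LYP-D3(BJ)/def2-SVP in the gas phase. The blind forecast of 32.0 kcal/mol for the barrier in electronic energy above the reactant at its lowest located minimum at ωB97M-V/def2-TZVP//B3LYP-D3(BJ)/def2-SVP in the gas phase was 2.1 kcal/mol too low.

Now hold the geometries still and look at other levels: the barrier in electronic energy above the reactant at its lowest located minimum in the gas phase, always with the saddle point and the minima on both sides as optimised at B3LYP-D3(BJ)/def2-SVP, comes to 27.6 kcal/mol at B3LYP-D3(BJ)/def2-SVP, 27.1 kcal/mol at B3LYP-D3(BJ)/6-31G(d), 32.8 kcal/mol at PBE0-D3(BJ)/def2-SVP, 31.6 kcal/mol at ωB97X-D/6-311+G(d,p) and 34.1 kcal/mol at ωB97M-V/def2-TZVP. Each can be set against the level that produced the geometries. For the smaller basis set, in electronic energy in the gas phase, the change from B3LYP-D3(BJ)/def2-SVP to B3LYP-D3(BJ)/6-31G(d)//B3LYP-D3(BJ)/def2-SVP moves the barrier, counted from the reactant at its lowest located minimum, by 0.5 kcal/mol: the two values count as about the same. The next comparison is this one: in electronic energy in the gas phase, the change from B3LYP-D3(BJ)/def2-SVP to PBE0-D3(BJ)/def2-SVP//B3LYP-D3(BJ)/def2-SVP raises the barrier, counted from the reactant at its lowest located minimum, by 5.2 kcal/mol. A third pair remains: in electronic energy in the gas phase, the change from B3LYP-D3(BJ)/def2-SVP to ωB97X-D/6-311+G(d,p)//B3LYP-D3(BJ)/def2-SVP raises the barrier, counted from the reactant at its lowest located minimum, by 4.0 kcal/mol.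

Continuum solvent comes last. At B3LYP-D3(BJ)/def2-SVP, in electronic energy, a conductor-like polarizable continuum model of acetonitrile in place of the gas phase lowers the barrier, counted from the reactant at its lowest located minimum, by 1.9 kcal/mol. At B3LYP-D3(BJ)/def2-SVP, in electronic energy, the SMD (solvation model based on density) continuum model of acetonitrile in place of the gas phase lowers the barrier, counted from the reactant at its lowest located minimum, by 1.6 kcal/mol. At B3LYP-D3(BJ)/def2-SVP, in electronic energy, a conductor-like polarizable continuum model of toluene in place of the gas phase moves the barrier, counted from the reactant at its lowest located minimum, by 1.0 kcal/mol: the two values count as about the same. At B3LYP-D3(BJ)/def2-SVP, in electronic energy, the SMD (solvation model based on density) continuum model of toluene in place of the gas phase moves the barrier, counted from the reactant at its lowest located minimum, by 0.7 kcal/mol: the two values count as about the same.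

Where does the step lead? The path closes with a -10.6 kcal/mol reaction energy in electronic energy between the minima at the two ends of the path at ωB97M-V/def2-TZVP//B3LYP-D3(BJ)/def2-SVP in the gas phase. Its ends also show a -14.8 kcal/mol reaction energy in electronic energy between the minima at the two ends of the path at B3LYP-D3(BJ)/def2-SVP in the gas phase. The last figure is a -7.1 kcal/mol reaction energy in electronic energy between the separate, relaxed molecules of the two sides at ωB97M-V/def2-TZVP//B3LYP-D3(BJ)/def2-SVP in the gas phase. The blind forecast of -14.0 kcal/mol for the reaction energy in electronic energy between the separate, relaxed molecules of the two sides at ωB97M-V/def2-TZVP//B3LYP-D3(BJ)/def2-SVP in the gas phase was 6.9 kcal/mol too low.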